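What stands on the reacting atoms? In `C=CC[N+:7](=[CH2:5])[O-:4]` the carbon C5 is a methylene end that carries only hydrogens, N7 bears an allyl group and a formal positive charge, and O4 bears the negative one. In `CS[C:6]#[C:8]C` C6 carries a methylthio group and C8 a methyl group. To reach `C=CC[N:7]1[CH2:5][C:6](SC)=[C:8](C)[O:4]1`, C5-C6 forms and O4-C8 forms, and a ring closes around the five labelled atoms.

How high should the climb be? The forecaster reasoned that a dipole carbon with only hydrogens on it would make this nitrone a reactive partner. It reasoned that the allyl group would stay a spectator. The sulfur lone pair was expected to steady positive character growing on C8 (a mistaken premise, since it steadies positive character on C6 and makes C8 electron-rich) and so to ease the addition against a plain dialkyl alkyne. The methyl group on C8 was expected to cost something where oxygen comes in. On the energy released, the forecaster argued that two sigma bonds would replace the pi system of the nitrone and one pi bond of the alkyne, and that a weak alkyne pi bond should make the step strongly downhill.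

Before any number, what does it refer to? The convention is this: what follows is electronic energy at ωB97M-V/def2-TZVP on geometries from B3LYP-D3(BJ)/def2-SVP in the gas phase wherever nothing else is named, with each barrier counted from the separated molecules. For this saddle point the calculation finds a 10.4 kcal/mol barrier in electronic energy above the separated molecules at ωB97M-V/def2-TZVP//B3LYP-D3(BJ)/def2-SVP in the gas phase. On the height, the blind forecast of 13.0 kcal/mol for the barrier in electronic energy above the separated molecules at ωB97M-V/def2-TZVP//B3LYP-D3(BJ)/def2-SVP in the gas phase lies 2.6 kcal/mol over the calculated value. Across the whole step the result is a reaction energy in electronic energy between the separate, relaxed molecules of the two sides at ωB97M-V/def2-TZVP//B3LYP-D3(BJ)/def2-SVP in the gas phase that comes to -53.0 kcal/mol. The blind forecast of -46.0 kcal/mol for the reaction energy in electronic energy between the separate, relaxed molecules of the two sides at ωB97M-V/def2-TZVP//B3LYP-D3(BJ)/def2-SVP in the gas phase lies 7.0 kcal/mol over the calculated value.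

From where else can one count? The two partners form a complex, and from it the same saddle point stands as a 16.2 kcal/mol barrier in electronic energy above the complex of the two partners at ωB97M-V/def2-TZVP//B3LYP-D3(BJ)/def2-SVP in the gas phase. At the level of the geometries themselves, counted from the complex of the two partners the barrier in electronic energy at B3LYP-D3(BJ)/def2-SVP in the gas phase is 7.7 kcal/mol higher than counted from the separated molecules. Keep basis-set superposition in mind: with a double-zeta basis, partners that sit close use each other's basis functions, so the complex and the saddle point both come out a few kcal/mol too low relative to the separated molecules.

What do other levels make of the same geometries? Side by side, on the geometries optimised at B3LYP-D3(BJ)/def2-SVP, the saddle point's and those of the minima on both sides, the barrier in electronic energy above the separated molecules in the gas phase comes to 5.6 kcal/mol at B3LYP-D3(BJ)/def2-SVP, 10.1 kcal/mol at B3LYP-D3(BJ)/def2-TZVP, 7.6 kcal/mol at M06-2X/6-31G(d) and 10.4 kcal/mol at ωB97M-V/def2-TZVP.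

And which way does a surrounding medium move the number? For acetonitrile, going from the gas phase to the SMD (solvation model based on density) continuum model of acetonitrile at B3LYP-D3(BJ)/def2-SVP, in electronic energy, raises the barrier, counted from the separated molecules, by 2.6 kcal/mol. For toluene, going from the gas phase to the SMD (solvation model based on density) continuum model of toluene at B3LYP-D3(BJ)/def2-SVP, in electronic energy, raises the barrier, counted from the separated molecules, by 1.6 kcal/mol.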